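The bonds to be made and broken are read off the labels of `CC(C)[CH2:6][C@@H:5](C)[N+:4](C)(C)[O-:7]>>CC(C)/[CH:6]=[CH:5]\C.C[N:4](C)[OH:7]`. H6-O7 forms. H6-C6 breaks, and C5-N4 breaks in the same step. C6-C5 rises to a double bond. That makes two bonds broken, one formed and one changed in order.

The structure on the left is an amine oxide. N4 carries two methyl groups, C5 and O7, with a formal positive charge on N4 and a formal negative charge on O7. C5 is a stereocentre: it carries a methyl group, one hydrogen, N4 and C6. C6 is a methylene carbon that joins C5 to the isopropyl group, and H6 is one of its two hydrogens. The two methyl groups on N4, the methyl group on C5 and the isopropyl group take no part as drawn: none of their bonds stands among those that change.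

Only one molecule stands on the left of the arrow, so the hydrogen that O7 takes up comes from within that same molecule. Following the labels, H6 passes from C6 to O7, while N4 parts from C5. One molecule enters and two leave. The first product is an alkene: C6 keeps the isopropyl group, C5 keeps its methyl group, each of these carbons carries one hydrogen, and the two groups are drawn cis across the new double bond. C5 is no longer a stereocentre there. The second product is a hydroxylamine: N4 keeps its two methyl groups and O7, O7 now carries the former H6, and both atoms are formally neutral. The formal charges of the reactant are therefore gone on the right of the arrow.

How high is the saddle point that connects the two sides?

No structure was relaxed in a solvent: each number there rests on single points at the gas-phase geometries and is set against the gas phase; energies are electronic, at B3LYP-D3(BJ)/def2-SVP, the barrier counted from the minimum at the reactant end of the path; 0.5 kcal/mol or less counts as about the same. The calculation arrives at a barrier of 15.0 kcal/mol in the gas phase. With the conductor-like model, acetonitrile raises the barrier by 4.7 kcal/mol; toluene raises it by 2.5 kcal/mol. With SMD, acetonitrile raises the barrier by 3.5 kcal/mol; toluene raises it by 1.2 kcal/mol. Between the conductor-like model and SMD the barrier differs most for toluene: by 1.3 kcal/mol, SMD's being the lower. Charges are IAO charges. The named atoms are the migrating hydrogen H6, the methylene carbon C6, the stereocentre C5, the amine nitrogen N4 and the oxide oxygen O7; at them H6-O7 forms, H6-C6 and C5-N4 break, and C6-C5 gains double-bond character. At the transition state the named atoms bear 0.21 e less charge, signs aside, than at the reactant end of the path. Take 100 steps computed alike whose named atoms bear over 0.10 e less charge, signs aside, at the transition state: acetonitrile in the conductor-like model lowers the barrier in 31 of them, leaves it about the same in 36 and raises it in 33; this step is among the 33 with the higher barrier; in SMD acetonitrile raises this step's barrier. For steps of this kind the more reliable ωB97M-V/def2-TZVP puts the gas-phase barrier about 9 kcal/mol higher than B3LYP-D3(BJ)/def2-SVP does, which would make it about 24 kcal/mol for this step.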